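Start with the bonds to be made and broken, and read their atom labels off this drawing: `CCC[CH2:7][OH:1].N#CC[N:4]=[CH2:5]>>CCC[CH:7]=[O:1].N#CC[NH:4][CH3:5]`. The step drawn here, read from left to right, is an uncatalysed transfer of two hydrogens from an alcohol to an imine. Which bonds change, then? H7 passes from C7 to C5: H7-C7 breaks and H7-C5 forms. H1 passes from O1 to N4: O1-H1 breaks and H1-N4 forms. What are you looking at on the left? The alcohol is `CCC[CH2:7][OH:1]`: O1 carries H1, and C7 carries O1, H7, a further hydrogen and a propyl chain. The imine is `[CH2:5]=[N:4]CC#N`: C5 is its methylene end, double-bonded to N4, and N4 carries a cyanomethyl group. And on the right? C7-O1 rises to a double bond, and the alcohol becomes butanal, `CCC[CH:7]=[O:1]`. C5-N4 drops to a single bond, and the imine becomes the amine `[CH3:5][NH:4]CC#N`, in which N4 carries the former H1, the cyanomethyl group and a methyl group made up of C5, its two original hydrogens and H7. Every barrier is taken from the separated molecules; a solvent model enters by single points alone, on the geometries optimised in the gas phase; all barriers rest on electronic energies from B3LYP-D3(BJ)/def2-SVP. From the gas phase to a conductor-like polarizable continuum model of acetonitrile this step's barrier goes from 17.2 kcal/mol to 19.2 kcal/mol, a shift of +2.0 kcal/mol with the change of medium. Looking at all 167 counted steps of this class, the barrier shifts by a median of +1.3 kcal/mol, in eight of ten steps by +0.6 kcal/mol to +1.9 kcal/mol; this step is one of the counted; it lies above that span. If a further step of this class is in question, add 1.3 kcal/mol to the value in the gas phase, and the result estimates that step's barrier in the conductor-like model of acetonitrile; that estimate has a margin of 0.7 kcal/mol, the span's greatest distance from the median; the margin tells how well the one medium's barrier can stand in for the other's, nothing on the continuum model's accuracy; more than half of the median shift is margin here (0.7 kcal/mol of 1.3 kcal/mol): the direction carries to a further step, the size much less so. On the present step 17.2 kcal/mol plus 1.3 kcal/mol comes out at 18.5 kcal/mol; in the conductor-like model of acetonitrile the calculation finds 19.2 kcal/mol, a distance of 0.7 kcal/mol, inside the margin; had nothing been added, 2.0 kcal/mol would lie between the two; a step past the span's end nearer the median may still be inside the margin, which goes by the longer side. On the same geometries the more reliable ωB97M-V/def2-TZVP gives this step a gas-phase barrier of 27.6 kcal/mol.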